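Question: what does the step `C[C:5](/[CH:2]=[C:1](/c1cccc(C(F)(F)F)c1)[CH:6]=[CH2:3])=[C:9]=O>>C[C:5]1=[CH:2][C:1](c2cccc(C(F)(F)F)c2)=[CH:6][CH2:3][C:9]1=O` do to its bonds, and what barrier does it carry?

As drawn, C5 carries a methyl group and is the inner carbon of the ketene, joined by a double bond to C9, which bears the oxygen. At the other end of the chain, C3 is a methylene end, joined by a double bond to C6. C1 carries a phenyl ring with a trifluoromethyl group at its meta position, and its two neighbours in the chain, C2 and C6, each bear one hydrogen. The step drawn here, read from left to right, is a six-electron ring closure of a dienylketene to a cyclohexa-2,4-dienone.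

The reactant is an open chain of six carbons, with C3 and C9 at its two ends. Its double bonds along the chain are C6-C3, C2-C1 and C9-C5, each parted from the next by one single bond, and C9 carries a further double bond to oxygen. The two atoms that join, C3 and C9, bear nothing beyond hydrogen and oxygen. One bond forms: C9-C3, between the methylene end and the ketene carbon. C6-C3, C2-C1 and C9-C5 each drop to a single bond, while C1-C6 and C5-C2 each rise to a double bond. No bond breaks. The product `C[C:5]1=[CH:2][C:1](c2cccc(C(F)(F)F)c2)=[CH:6][CH2:3][C:9]1=O` has a new six-membered ring of C5, C2, C1, C6, C3 and C9, in which C9 is a ketone carbon bonded to C3 and C5, and C3 is a ring methylene.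

Electronic energies in the gas phase, barriers from the minimum at the reactant end of the path; both levels on geometries from B3LYP-D3(BJ)/def2-SVP. This step's barrier reads 6.4 kcal/mol at B3LYP-D3(BJ)/def2-SVP and 10.1 kcal/mol at ωB97M-V/def2-TZVP, a move by +3.7 kcal/mol. The 44 steps of its class computed alike show +3.8 kcal/mol in the median for that change, eight of ten between +3.3 kcal/mol and +3.9 kcal/mol: this step lies inside that span. In eight of ten or more of these steps the class's median, added to the barrier at B3LYP-D3(BJ)/def2-SVP, gave the barrier at ωB97M-V/def2-TZVP to within 0.5 kcal/mol: on a next step of the class computed alike allow for that much. On this step itself 6.4 kcal/mol with the median added gives 10.2 kcal/mol, 0.1 kcal/mol from the 10.1 kcal/mol at ωB97M-V/def2-TZVP: within that allowance.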